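In `C[CH:8]=[N+:2]=[N-:3]`, C8 carries a methyl group and one hydrogen and is joined by a double bond to N2, which is joined in turn to the terminal N3; N2 bears a formal positive charge and N3 a formal negative one. In `CCO[C:5]1=[CH:4]CCC1`, C5 carries an ethoxy group through its oxygen and C4 carries one hydrogen. These two carbons are joined by a double bond and belong to a five-membered carbon ring whose other three members are methylene groups.

The whole step, as drawn, is `C[CH:8]=[N+:2]=[N-:3].CCO[C:5]1=[CH:4]CCC1>>CCO[C@@:5]12CCC[C@@H:4]1[C@H:8](C)[N:2]=[N:3]2`. The step drawn here, read from left to right, is a 1,3-dipolar cycloaddition of a diazo compound to an alkene.

Two bonds form: C8-C4, between the carbon with the methyl group and the ring carbon with the hydrogen, and N3-C5, between the terminal nitrogen and the ring carbon with the ethoxy group. C8-N2 drops to a single bond, and so does C4-C5. The product has no formal charges on N2 and N3, and these two nitrogens are joined there by a double bond. C8, N2, N3, C5 and C4 make up a new five-membered ring, which shares C4 and C5 with the carbon ring. In the product, C5 carries the ethoxy group, N3, C4 and a ring methylene.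

With the bonds named, the path can be followed. The level is B3LYP-D3(BJ)/def2-SVP in the gas phase, the energies are given in electronic energy and a barrier is counted from the complex of the two partners, unless something else is named. Bond orders are Wiberg bond orders in the IAO basis.

Where does the transition state lie? The transition state comes at 32% of the stretch of the path in which the bonds change. The atoms to look at there are C8 and C4, N3 and C5: at 32% of the stretch of the path in which the bonds change, the electronic energy at B3LYP-D3(BJ)/def2-SVP in the gas phase is 17.1 kcal/mol above the complex of the two partners, with C8-C4 at 2.26 Å (bond order 0.33), N3-C5 at 2.37 Å (0.24).

How high is the climb to that point? The computed climb is a barrier that comes to 17.1 kcal/mol in electronic energy above the complex of the two partners at B3LYP-D3(BJ)/def2-SVP in the gas phase. Beside it stands a barrier that comes to 19.7 kcal/mol in electronic energy above the complex of the two partners at ωB97M-V/def2-TZVP//B3LYP-D3(BJ)/def2-SVP in the gas phase.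

Does that place make the transition state early or late? Early or late is judged here by the bond orders: on average the two forming bonds have come 30% of their way at the transition state (early under 40%, late over 60%), which makes it early; the place on the way, in per cent of the stretch, is a second measure.

The path runs in one stage.

How do C8-C4 and N3-C5 stand on the product side of the barrier? At 97% of the stretch of the path in which the bonds change, the electronic energy at B3LYP-D3(BJ)/def2-SVP in the gas phase is 25.0 kcal/mol below the complex of the two partners, with C8-C4 at 1.58 Å (bond order 0.96), N3-C5 at 1.68 Å (0.82).

From the point at 97% of that stretch the energy has 6.1 kcal/mol yet to fall to the minimum at the product end of the path. The calculation gives a -31.1 kcal/mol reaction energy in electronic energy between the minima at the two ends of the path at B3LYP-D3(BJ)/def2-SVP in the gas phase. This step's reaction energy is better taken from ωB97M-V/def2-TZVP, which on the same geometries gives -39.7 kcal/mol.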